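The bromine atom of `Br/[CH:5]=[CH:1]/[CH:9]=[CH2:6]` stands on C5, one terminus of the diene, and the other terminus, C6, is a methylene end. In the partner `CC/[CH:8]=[CH:7]/C=O`, C7 carries the aldehyde group and C8 carries the ethyl group. Each carbon of this double bond bears a substituent, and the two diene termini can meet them in two ways. The ortho pairing makes C6-C8 and C5-C7, as drawn in `Br/[CH:5]=[CH:1]/[CH:9]=[CH2:6].CC/[CH:8]=[CH:7]/C=O>>CC[C@@H:8]1[CH2:6][CH:9]=[CH:1][C@@H:5](Br)[C@H:7]1C=O`. The meta pairing makes C6-C7 and C5-C8, as drawn in `Br/[CH:5]=[CH:1]/[CH:9]=[CH2:6].CC/[CH:8]=[CH:7]/C=O>>CC[C@@H:8]1[C@@H:5](Br)[CH:1]=[CH:9][CH2:6][C@H:7]1C=O`. In either pairing two new bonds form, C9-C1 rises to a double bond, and C6-C9, C1-C5 and C7-C8 each drop to a single bond. Each pairing can go endo or exo, and four paths lead away from the same two molecules: the endo ortho path to `CC[C@@H]1CC=C[C@@H](Br)[C@H]1C=O`, the exo ortho path to `CC[C@@H]1CC=C[C@H](Br)[C@H]1C=O`, the endo meta path to `CC[C@H]1[C@H](C=O)CC=C[C@@H]1Br` and the exo meta path to `CC[C@H]1[C@@H](Br)C=CC[C@@H]1C=O`. In all four transition states the aldehyde's carbonyl group is s-cis to the reacting double bond beside it, and the reacting atoms form a ring of six atoms.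

The forecaster reasoned that the bromine on C5 would donate weakly and give C6 the larger share of the reactive density. It also reasoned that the aldehyde group on C7 would leave C8 the more electron-poor alkene carbon of its molecule, which should make C6 with C8 the best electronic match. The meta pairing was thought to force the bromine-bearing C5 onto the ethyl-bearing C8. Within each pairing, the endo aldehyde group should gain contact with the developing diene pi system, and the exo arrangement would lose that contact. The forecaster expected that the barriers would be lowest on the endo ortho path, next on the exo ortho path, then on the endo meta path and highest on the exo meta path. Barriers are counted from the separated molecules; unless something else is named they are given in electronic energy, in the gas phase, at ωB97M-V/def2-TZVP//B3LYP-D3(BJ)/def2-SVP. The blind forecast that the barriers would rise in the order the endo ortho path, the exo ortho path, the endo meta path and the exo meta path stays open: the calculation does not settle it: in rising order of the barrier in electronic energy above the separated molecules at ωB97M-V/def2-TZVP//B3LYP-D3(BJ)/def2-SVP in the gas phase: the endo ortho path, 18.3 kcal/mol, and the exo meta path, 18.7 kcal/mol, and the exo ortho path, 18.7 kcal/mol, and the endo meta path, 19.2 kcal/mol, about the same.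

What do the four saddle points look like? The bond orders are of Wiberg's kind, in the IAO basis, at B3LYP-D3(BJ)/def2-SVP. On the endo ortho path the two new bonds stand at lengths of 2.03 Å for C6-C8 and 2.53 Å for C5-C7 at the transition state of the endo ortho path. In terms of bond order, C6-C8 stands at 49% of its change in bond order, and C5-C7 stands at 22% of its change in bond order. Put as a statement on the pair, at the transition state of the endo ortho path, C6-C8 is further along than C5-C7. The exo ortho path has the same two bonds, with lengths of 2.04 Å for C6-C8 and 2.51 Å for C5-C7 at the transition state of the exo ortho path. Here C6-C8 stands at 48% of its change in bond order, and C5-C7 stands at 25% of its change in bond order. C6-C8 is further along than C5-C7 at the transition state of the exo ortho path.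

For the meta pairing the bonds to watch are C6-C7 and C5-C8. C6-C7 at the transition state of the endo meta path, 2.36 Å, is longer than C5-C8, 2.15 Å. Their bond orders show that C6-C7 stands at 30% of its change in bond order at the transition state of the endo meta path, and C5-C8 stands at 42% of its change in bond order. On the exo meta path, the same two bonds appear again. C6-C7 at the transition state of the exo meta path, 2.39 Å, is longer than C5-C8, 2.11 Å. There C6-C7 stands at 30% of its change in bond order at the transition state of the exo meta path, and C5-C8 stands at 43% of its change in bond order. As for the position on the path, the transition state is early in all four paths.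

The endo ortho path can now be set beside each of the three others. The barrier in electronic energy above the separated molecules at ωB97M-V/def2-TZVP//B3LYP-D3(BJ)/def2-SVP in the gas phase of the endo ortho path and that of the exo ortho path lie 0.4 kcal/mol apart, which counts as about the same. The barrier in electronic energy above the separated molecules at ωB97M-V/def2-TZVP//B3LYP-D3(BJ)/def2-SVP in the gas phase of the endo ortho path and that of the endo meta path lie 0.9 kcal/mol apart, which counts as about the same. The barrier in electronic energy above the separated molecules at ωB97M-V/def2-TZVP//B3LYP-D3(BJ)/def2-SVP in the gas phase of the exo meta path and that of the endo ortho path lie 0.4 kcal/mol apart, which counts as about the same. The whole series spans a range of 0.9 kcal/mol between the lowest and the highest value of the barrier in electronic energy above the separated molecules at ωB97M-V/def2-TZVP//B3LYP-D3(BJ)/def2-SVP in the gas phase in the series. The endo ortho path and the exo meta path lie too close to name a winner.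

Beyond the saddle points lie the products, and the calculation arrives at a reaction energy on the endo ortho path of -43.1 kcal/mol in electronic energy between the separate, relaxed molecules of the two sides at ωB97M-V/def2-TZVP//B3LYP-D3(BJ)/def2-SVP in the gas phase. For the second ortho product there is a reaction energy on the exo ortho path of -43.3 kcal/mol in electronic energy between the separate, relaxed molecules of the two sides at ωB97M-V/def2-TZVP//B3LYP-D3(BJ)/def2-SVP in the gas phase. The meta products come with a reaction energy on the endo meta path of -43.9 kcal/mol in electronic energy between the separate, relaxed molecules of the two sides at ωB97M-V/def2-TZVP//B3LYP-D3(BJ)/def2-SVP in the gas phase. Beside it stands a reaction energy on the exo meta path of -44.5 kcal/mol in electronic energy between the separate, relaxed molecules of the two sides at ωB97M-V/def2-TZVP//B3LYP-D3(BJ)/def2-SVP in the gas phase.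

A second set of barriers comes from the same structures, and it opens with a barrier on the endo ortho path of 11.4 kcal/mol in electronic energy above the separated molecules at B3LYP-D3(BJ)/def2-SVP in the gas phase. Beside this stands a barrier on the exo ortho path of 11.6 kcal/mol in electronic energy above the separated molecules at B3LYP-D3(BJ)/def2-SVP in the gas phase. The meta pairing has a barrier on the endo meta path of 12.6 kcal/mol in electronic energy above the separated molecules at B3LYP-D3(BJ)/def2-SVP in the gas phase. Its exo partner comes to a barrier on the exo meta path of 12.1 kcal/mol in electronic energy above the separated molecules at B3LYP-D3(BJ)/def2-SVP in the gas phase.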